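Question: for the loss of carbon dioxide from `O=[C:7]1[CH2:3][CH:4]=[CH:1][C@H:2](C(F)(F)F)[O:5]1`, how does the computed barrier differ from one level of theory to another when the geometries are kept?

Two bonds have to break, C3-C7 and C2-O5. Both belong to the six-membered ring of the lactone as drawn, which holds C7, C3, C4, C1, C2 and O5. C2 carries the trifluoromethyl group and is bonded to the ring oxygen O5. C7 is the carbonyl carbon, placed between O5 and the methylene carbon C3. Once the two bonds are cut, C7 and O5 leave as `O=[C:7]=[O:5]`, and O5-C7 rises to a double bond. The four carbons that remain make up `[CH2:3]=[CH:4]/[CH:1]=[CH:2]/C(F)(F)F`. In that chain C3-C4 rises to a double bond, C1-C2 rises to a double bond, and C4-C1 drops to a single bond. No bond forms between atoms that were unconnected, so the whole step is a rearrangement of the six ring bonds. The labelled equation is `O=[C:7]1[CH2:3][CH:4]=[CH:1][C@H:2](C(F)(F)F)[O:5]1>>O=[C:7]=[O:5].FC(F)(F)/[CH:2]=[CH:1]/[CH:4]=[CH2:3]`.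

The saddle point and the minima on both sides were optimised at B3LYP-D3(BJ)/def2-SVP in the gas phase, and each further level is a single point on those structures. What is open? How high is the barrier at the geometry's own level? What does each of the five other levels do to it? How does the energy balance between the two sides come out from level to level?

A convention is needed for the energies: unless something else is named, an energy here is an electronic energy at B3LYP-D3(BJ)/def2-SVP in the gas phase, and a barrier is counted from the reactant at its lowest located minimum.

The shifts are taken with the levels ordered by their names. Set against B3LYP-D3(BJ)/def2-SVP, B3LYP/def2-SVP//B3LYP-D3(BJ)/def2-SVP moves the barrier, counted from the reactant at its lowest located minimum, by 0.0 kcal/mol, which counts as about the same, both in electronic energy in the gas phase. Set against B3LYP-D3(BJ)/def2-SVP, B3LYP-D3(BJ)/6-31G(d)//B3LYP-D3(BJ)/def2-SVP lowers the barrier, counted from the reactant at its lowest located minimum, by 1.2 kcal/mol, both in electronic energy in the gas phase. Next come the two levels that share another name. Set against B3LYP-D3(BJ)/def2-SVP, M06-2X/6-31G(d)//B3LYP-D3(BJ)/def2-SVP raises the barrier, counted from the reactant at its lowest located minimum, by 9.2 kcal/mol, both in electronic energy in the gas phase. Set against B3LYP-D3(BJ)/def2-SVP, M06-2X/6-311+G(d,p)//B3LYP-D3(BJ)/def2-SVP raises the barrier, counted from the reactant at its lowest located minimum, by 7.1 kcal/mol, both in electronic energy in the gas phase. For the remaining level, set against B3LYP-D3(BJ)/def2-SVP, PBE0-D3(BJ)/def2-TZVP//B3LYP-D3(BJ)/def2-SVP raises the barrier, counted from the reactant at its lowest located minimum, by 2.3 kcal/mol, both in electronic energy in the gas phase.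

Now the barriers themselves: with the saddle point and the minima on both sides kept as optimised at B3LYP-D3(BJ)/def2-SVP, the barrier in electronic energy above the reactant at its lowest located minimum in the gas phase comes to 43.6 kcal/mol at B3LYP-D3(BJ)/def2-SVP, 43.6 kcal/mol at B3LYP/def2-SVP, 42.3 kcal/mol at B3LYP-D3(BJ)/6-31G(d), 50.7 kcal/mol at M06-2X/6-311+G(d,p), 52.8 kcal/mol at M06-2X/6-31G(d) and 45.9 kcal/mol at PBE0-D3(BJ)/def2-TZVP.

The balance between the lactone and its two fragments is a separate question. The geometry's own level yields a reaction energy of 0.7 kcal/mol in electronic energy between the separate, relaxed molecules of the two sides at B3LYP-D3(BJ)/def2-SVP in the gas phase. The second level in the order has a reaction energy of -4.8 kcal/mol in electronic energy between the separate, relaxed molecules of the two sides at B3LYP/def2-SVP//B3LYP-D3(BJ)/def2-SVP in the gas phase. The third has a reaction energy of 1.7 kcal/mol in electronic energy between the separate, relaxed molecules of the two sides at B3LYP-D3(BJ)/6-31G(d)//B3LYP-D3(BJ)/def2-SVP in the gas phase. The single point that comes next yields a reaction energy of 7.4 kcal/mol in electronic energy between the separate, relaxed molecules of the two sides at M06-2X/6-31G(d)//B3LYP-D3(BJ)/def2-SVP in the gas phase. Its neighbour in name has a reaction energy of 0.9 kcal/mol in electronic energy between the separate, relaxed molecules of the two sides at M06-2X/6-311+G(d,p)//B3LYP-D3(BJ)/def2-SVP in the gas phase. The series closes with a reaction energy of 2.0 kcal/mol in electronic energy between the separate, relaxed molecules of the two sides at PBE0-D3(BJ)/def2-TZVP//B3LYP-D3(BJ)/def2-SVP in the gas phase.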